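`O=[N+]([O-])c1cccc([C@H](O)[C@H]2CCCC[C:5]2=[O:3])c1.[IrH+:4]<-1<-2<-3<-4<-5(<-[c-]6([c]2(C)[c]5(C)[c]3([c]64C)C)C)[N:2](CC[NH2:7]1)S(c1ccc(C)cc1)(=O)=O`

How high is the barrier when a hydride on iridium meets this ketone? Here is the step, a cyclohexanone with its carbonyl at C5-O3, paired with an iridium hydride complex: `O=[N+]([O-])c1cccc([C@H](O)[C@H]2CCCC[C:5]2=[O:3])c1.[IrH+:4]<-1<-2<-3<-4<-5(<-[c-]6([c]2(C)[c]5(C)[c]3([c]64C)C)C)[N:2](CC[NH2:7]1)S(c1ccc(C)cc1)(=O)=O>>O=[N+]([O-])c1cccc([C@H](O)[C@H]2CCCC[C@H:5]2[OH:3])c1.[Ir+:4]<-1<-2<-3<-45(<-[c]6([c]1(C)[c]4([c]2([c-]63C)C)C)C)[NH:7]CC[N:2]5S(=O)(=O)c1ccc(cc1)C`. What happens here is the reduction of a carbonyl group by an iridium hydride and the amine bound beside it. Arrows in the drawing mark atoms through which ligands lend electrons to the metal, and arrows from neighbouring carbons stand for one side-on hold. The source of both geometries and energies is OrbMol v2, which is a neural network potential. At the start Ir4 carries pentamethylcyclopentadienyl and a tosylated ethylenediamine. Each carbon of that five-membered ring carries a methyl group, Ir4 also carries H4, the sulfonyl group sits on N2, and N7 carries H7. On the ketone side, the ring carbon bonded to C5 bears a side carbon with a hydroxyl and a nitrophenyl ring. The charges drawn on the metal and on its ring cancel, and the complex is neutral. The two drawn molecules lie together as a single complex at the start and at the end. In the drawing C5-H4 and O3-H7 form while Ir4-H4 and N7-H7 break.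

The forecaster was given the structures, the type of step, the method and a remark on the start, but no number. The forecaster reasoned that the methylated ring made H4 strongly hydridic, and mistakenly held that the tosyl group, in fact an acceptor that makes N2 a poorer donor, let N2 pass density to the metal as H4 left and steadied the unsaturated product with its flattened amido nitrogen. It pictured a pre-organised start, with O3 held in a hydrogen bond by the polarised N7-H7 and C5 lying near H4. The forecaster judged the ketone an ordinary electrophile, mildly hindered by the neighbouring hydroxy-benzyl group, slightly activated by the nitroaryl group and the hydroxyl, and perhaps offered a second hydrogen bond by that hydroxyl. With no ligand to lose and the hydrogen bond paying part of the cost, it settled on a modest barrier, with hydride transfer leading and the proton following late. It weighed the weak carbonyl pi bond given up against the lost metal-hydride bond and the unsaturated metal, and, counting on the alcohol to hydrogen-bond back to the amido nitrogen or a sulfonyl oxygen, it called the step about thermoneutral and slightly downhill. At the saddle point it pictured C5-H4 well formed but still long, and Ir4-H4 stretched only moderately.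

Now the calculated path, geometry first, hydride and then proton. C5-H4 is 1.27 Å at the saddle point and 1.10 Å in the product form. For C5-H4 in the transition state the guess was 1.55 Å, 0.28 Å too long. Ir4-H4 goes from 1.61 Å in the reactant form to 1.99 Å at the saddle point. On Ir4-H4 at the transition state the forecaster offered 1.72 Å, which is 0.27 Å too short. N7-H7 goes from 1.02 Å in the reactant form to 1.12 Å at the saddle. O3-H7 is 0.99 Å in the product form. No length is given for O3-H7 at the transition state, where the method is less certain. The hydride still bridges metal and carbon at the transition state, nearer to carbon, while the proton is on the move. The angle Ir4-H4-C5 is 143° in the transition structure. Then the heavy atoms. At the transition state O3-C5 is 1.32 Å; it is 1.21 Å in the reactant form and 1.42 Å in the product form. Ir4-N7 goes from 2.14 Å in the reactant form to 2.10 Å in the transition state and to 1.99 Å in the product form. At the saddle point Ir4-N2 stands at 2.09 Å; it is 2.11 Å in the reactant form and 2.01 Å in the product form.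

Energies come last in these notes. OrbMol v2 aims to copy ωB97M-V/def2-TZVPD, and a small network trained at this level on similar steps corrected the electronic energies. Electronic energies include no zero-point energy, while a hydrogen moves in this step. Gas-phase electronic energy is meant, counted from the starting form. The path climbs to a saddle point 26.2 kcal/mol above the start. Just one starting conformer and arrangement of the partners was followed. The guess for the barrier, 9.0 kcal/mol, turned out 17.2 kcal/mol too low. Counted from the start, the final form is 3.7 kcal/mol higher. The final form faces a barrier that comes to 22.5 kcal/mol for the way back. On end minus start the forecaster said -2.0 kcal/mol, which is 5.7 kcal/mol too low. Just this step of the cycle was computed.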